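A: On seeing `C/C(=C\N)[CH:5]1[N:9]=[CH:7]1`, the forecaster thought of a three-membered ring that opens across its carbon-carbon bond. As drawn, C5 is the saturated ring carbon and carries the aminovinyl substituent. N9 and C7 share the ring double bond.

B: And the product?

A: `C/C(=C\N)[CH:5]=[N+:9]=[CH-:7]`. The C5-C7 bond breaks, N9 takes the formal positive charge and C7 the formal negative one. The three atoms end as an open chain.

B: What did the forecaster make of the cost?

A: The forecaster reasoned that an opening to a charge-separated product should be costly. It reasoned that relief of the ring would not pay for the lost sigma bond. The forecaster argued that the amino-bearing vinyl group on C5 could donate into the open chain once C5 became planar. It expected this to stabilise the product, and it expected the transition state to be stabilised along with it. That reasoning led the forecaster to its guess for the barrier.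

B: And the place of the transition state along the path?

A: The forecaster assumed an endothermic step, so it expected a transition state past the midpoint. It pictured C5-C7 as stretched well beyond its starting length and the geometry as closer to the open chain than to the ring.

B: Then the geometry. Where does the ring bond start, and where does it stand at the saddle point?

A: The optimised ring has a C5-C7 distance of 1.45 Å at the reactant end of the path. The saddle point, with a single imaginary frequency of 544i cm-1, shows a C5-C7 distance of 1.96 Å at the transition state. On that length, the forecast of 2.10 Å for C5-C7 came out 0.14 Å too long, which counts as a hit.

B: A length says only so much. How far has the bond itself changed?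

A: A word on terms: by bond order is meant the Wiberg bond order in the IAO basis, by charge the IAO charge, at B3LYP-D3(BJ)/def2-SVP. The calculation finds a C5-C7 bond order of 0.47 at the transition state and a C5-N9 bond order of 1.15. By that count, C5-C7 has made 70% of its change in bond order. The path has a single stage.

B: What of the position, then?

A: The blind forecast that the transition state would be late holds: this is a late transition state.

B: Does charge collect on the two carbons?

A: C7 goes from a charge of 0.00 e on C7 at the reactant end of the path to a charge of -0.16 e on C7 at the transition state. C5 goes from a charge of -0.05 e on C5 at the reactant end of the path to a charge of 0.02 e on C5 at the transition state.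

B: Now the energies. What is the convention?

A: Here the level is M06-2X/def2-TZVP//B3LYP-D3(BJ)/def2-SVP in the gas phase and the energies are given in electronic energy, unless something else is named; a barrier is counted from the minimum at the reactant end of the path. Between ring and open chain the computed path has a reaction energy in electronic energy between the minima at the two ends of the path at M06-2X/def2-TZVP//B3LYP-D3(BJ)/def2-SVP in the gas phase that comes to 6.8 kcal/mol.

B: And how high is the climb? Do the functionals differ?

A: Two other levels come ahead of the reference one. The geometry level itself yields a barrier of 43.6 kcal/mol in electronic energy above the minimum at the reactant end of the path at B3LYP-D3(BJ)/def2-SVP in the gas phase. A second functional returns a barrier of 47.5 kcal/mol in electronic energy above the minimum at the reactant end of the path at ωB97M-V/def2-TZVP//B3LYP-D3(BJ)/def2-SVP in the gas phase. The reference level has a barrier of 50.0 kcal/mol in electronic energy above the minimum at the reactant end of the path at M06-2X/def2-TZVP//B3LYP-D3(BJ)/def2-SVP in the gas phase.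

B: Which leaves the barrier itself to be judged.

A: The blind forecast of 33.0 kcal/mol for the barrier in electronic energy above the minimum at the reactant end of the path at M06-2X/def2-TZVP//B3LYP-D3(BJ)/def2-SVP in the gas phase came out 17.0 kcal/mol too low.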